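The bonds to make and break in `CC[C:4](=O)[O:8]/[C:5](C)=[N:2]/C1OCCO1>>CC[C:4](=O)[N:2](C1OCCO1)[C:5](C)=[O:8]` are N2-C4, which forms, and O8-C4, which breaks. The step drawn here, read from left to right, is a Mumm rearrangement. On the left, C4 carries its carbonyl oxygen and an ethyl group and is tied to O8; O8 is tied in turn to C5, which bears a methyl group and a double bond to N2. On the right, N2 holds C4, C5 and the ring carbon, and C5 carries a double bond to O8. C5-O8 rises to a double bond, and C5-N2 drops to a single bond. The five-membered ring with its two oxygens is drawn alike on both sides.

How high is the saddle point between these two structures, and is that height a single number? Energies are given in electronic energy at ωB97M-V/def2-TZVP//B3LYP-D3(BJ)/def2-SVP in the gas phase and a barrier is counted from the reactant at its lowest located minimum, unless something else is named. Counted that way, the step has a 17.2 kcal/mol barrier in electronic energy above the reactant at its lowest located minimum at ωB97M-V/def2-TZVP//B3LYP-D3(BJ)/def2-SVP in the gas phase.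

What does the barrier look like in other kinds of energy? With zero-point energy the step has a 16.9 kcal/mol barrier in electronic energy with zero-point energy above the reactant at its lowest located minimum at ωB97M-V/def2-TZVP//B3LYP-D3(BJ)/def2-SVP in the gas phase. In the calculation, going from electronic energy to electronic energy with zero-point energy at B3LYP-D3(BJ)/def2-SVP in the gas phase moves the barrier, counted from the reactant at its lowest located minimum, by 0.3 kcal/mol: the two values count as about the same. In enthalpy the step has a 16.4 kcal/mol barrier in enthalpy above the reactant at its lowest located minimum at ωB97M-V/def2-TZVP//B3LYP-D3(BJ)/def2-SVP in the gas phase. Going from electronic energy to enthalpy at B3LYP-D3(BJ)/def2-SVP in the gas phase moves the barrier, counted from the reactant at its lowest located minimum, by 0.8 kcal/mol: the two values count as about the same. Harmonic free energy brings a 19.1 kcal/mol barrier in free energy (harmonic, 1 atm) above the reactant at its lowest located minimum at ωB97M-V/def2-TZVP//B3LYP-D3(BJ)/def2-SVP in the gas phase. Going from electronic energy to free energy (harmonic, 1 atm) at B3LYP-D3(BJ)/def2-SVP in the gas phase raises the barrier, counted from the reactant at its lowest located minimum, by 1.9 kcal/mol.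

How does that free energy respond to a different handling of the soft vibrations? The treatment of low modes after Grimme gives each vibration an entropy between that of a harmonic oscillator and that of a free rotor, closer to the rotor the softer the vibration, and it leaves zero-point energy and enthalpy harmonic. With it the step has a 17.9 kcal/mol barrier in free energy (low modes after Grimme, 1 atm) above the reactant at its lowest located minimum at ωB97M-V/def2-TZVP//B3LYP-D3(BJ)/def2-SVP in the gas phase. Going from electronic energy to free energy (low modes after Grimme, 1 atm) at B3LYP-D3(BJ)/def2-SVP in the gas phase moves the barrier, counted from the reactant at its lowest located minimum, by 0.7 kcal/mol: the two values count as about the same.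

What does the standard state do? In the harmonic treatment the step has a 19.1 kcal/mol barrier in free energy (harmonic, 1 M) above the reactant at its lowest located minimum at ωB97M-V/def2-TZVP//B3LYP-D3(BJ)/def2-SVP in the gas phase. With the low modes treated after Grimme it has a 17.9 kcal/mol barrier in free energy (low modes after Grimme, 1 M) above the reactant at its lowest located minimum at ωB97M-V/def2-TZVP//B3LYP-D3(BJ)/def2-SVP in the gas phase.

What becomes of the barrier when the geometries stay and only the level changes? With the saddle point and the minima on both sides kept as optimised at B3LYP-D3(BJ)/def2-SVP, the barrier in electronic energy above the reactant at its lowest located minimum in the gas phase comes to 14.8 kcal/mol at B3LYP-D3(BJ)/def2-SVP, 16.9 kcal/mol at B3LYP/6-31G(d), 15.4 kcal/mol at B3LYP-D3(BJ)/def2-TZVP, 20.0 kcal/mol at M06-2X/def2-TZVP and 17.2 kcal/mol at ωB97M-V/def2-TZVP. Taken one at a time, going from B3LYP-D3(BJ)/def2-SVP to B3LYP/6-31G(d)//B3LYP-D3(BJ)/def2-SVP, in electronic energy in the gas phase, raises the barrier, counted from the reactant at its lowest located minimum, by 2.1 kcal/mol. Next, going from B3LYP-D3(BJ)/def2-SVP to B3LYP-D3(BJ)/def2-TZVP//B3LYP-D3(BJ)/def2-SVP, in electronic energy in the gas phase, moves the barrier, counted from the reactant at its lowest located minimum, by 0.6 kcal/mol: the two values count as about the same. Closing the series, going from B3LYP-D3(BJ)/def2-SVP to M06-2X/def2-TZVP//B3LYP-D3(BJ)/def2-SVP, in electronic energy in the gas phase, raises the barrier, counted from the reactant at its lowest located minimum, by 5.2 kcal/mol.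

What does a medium around the molecule do to the barrier? Acetonitrile comes up in two continuum models. Going from the gas phase to a conductor-like polarizable continuum model of acetonitrile at B3LYP-D3(BJ)/def2-SVP, in electronic energy, moves the barrier, counted from the reactant at its lowest located minimum, by 0.8 kcal/mol: the two values count as about the same. Going from the gas phase to the SMD (solvation model based on density) continuum model of acetonitrile at B3LYP-D3(BJ)/def2-SVP, in electronic energy, moves the barrier, counted from the reactant at its lowest located minimum, by 0.5 kcal/mol: the two values count as about the same. Toluene is treated in the same two ways. Going from the gas phase to a conductor-like polarizable continuum model of toluene at B3LYP-D3(BJ)/def2-SVP, in electronic energy, moves the barrier, counted from the reactant at its lowest located minimum, by 0.5 kcal/mol: the two values count as about the same. Going from the gas phase to the SMD (solvation model based on density) continuum model of toluene at B3LYP-D3(BJ)/def2-SVP, in electronic energy, moves the barrier, counted from the reactant at its lowest located minimum, by 0.2 kcal/mol: the two values count as about the same.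

Where does the step lead? The step has a reaction energy that comes to -12.8 kcal/mol in electronic energy between the minima at the two ends of the path at ωB97M-V/def2-TZVP//B3LYP-D3(BJ)/def2-SVP in the gas phase. It also has a reaction energy that comes to -15.9 kcal/mol in electronic energy between the minima at the two ends of the path at B3LYP-D3(BJ)/def2-SVP in the gas phase.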